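Two bonds have to be made or broken in `C1CC(/[CH:9]=[CH:6]/[CH2:7][N:8]=[N+:1]=[N-:3])C1>>C1CC([C@H:9]([N:3]=[N+:1]=[N-:8])[CH:6]=[CH2:7])C1`. N3-C9 forms. N8-C7 breaks. As drawn, from left to right, this step is a [3,3]-sigmatropic shift of an allylic azide (Winstein rearrangement). The reactant is a cyclobutane with one side chain, attached through a ring carbon that also bears one hydrogen. That ring carbon is bonded to C9. C9 bears one hydrogen and is joined to C6 by a double bond, drawn trans. C6 also bears one hydrogen and is bonded to the methylene carbon C7. C7 carries the azide group through N8, the nitrogen bonded to carbon. From N8 the azide chain runs through N1, with its formal positive charge, to the terminal N3, with its formal negative charge. The reacting atoms form an open chain of six, in the sequence C9, C6, C7, N8, N1, N3, and the two atoms that become bonded, N3 and C9, stand at its ends. The cyclobutane ring appears on both sides of the arrow, and none of its bonds is among those that change. C7-C6 rises to a double bond and C6-C9 drops to a single bond. In the product, C9 bears the azide group through the new N3-C9 bond, alongside its hydrogen, the cyclobutane ring and a vinyl group made up of C6 and C7, and it is drawn as a stereocentre. C7 is now a terminal methylene, and N8 is the terminal nitrogen with the formal negative charge. Both barriers are electronic energies in the gas phase, counted from the reactant at its lowest located minimum, on geometries from B3LYP-D3(BJ)/def2-SVP. This step's barrier is 23.4 kcal/mol at B3LYP-D3(BJ)/def2-SVP and 21.6 kcal/mol at B3LYP-D3(BJ)/def2-TZVP: it moves by -1.8 kcal/mol. For that change the class's median is -2.3 kcal/mol over 54 steps computed alike; eight of ten lie between -2.6 kcal/mol and -1.6 kcal/mol; this step lies inside that span. A next step of this class computed alike: its barrier at B3LYP-D3(BJ)/def2-SVP plus the class's median, give or take 0.7 kcal/mol, is what to expect at B3LYP-D3(BJ)/def2-TZVP: it held in eight of ten or more of these steps. On this step itself 23.4 kcal/mol with the median added gives 21.1 kcal/mol, 0.5 kcal/mol from the 21.6 kcal/mol at B3LYP-D3(BJ)/def2-TZVP: within that allowance; taken as it is, the barrier at B3LYP-D3(BJ)/def2-SVP misses that at B3LYP-D3(BJ)/def2-TZVP by 1.8 kcal/mol; this step is one of the 54 steps counted.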